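`COC(=O)C[N+:7]([B-:4](F)(F)[CH2:2][CH:8]=[CH2:1])=[CH2:3]>>COC(=O)C[N:7]([B:4](F)F)[CH2:3][CH2:1][CH:8]=[CH2:2]`

`COC(OC)[N+:7]([B-:4](F)(F)[CH2:2][CH:8]=[CH2:1])=[CH2:3]>>COC(OC)[N:7]([B:4](F)F)[CH2:3][CH2:1][CH:8]=[CH2:2]`

Read from left to right, both reactions drawn here are of one class: each is a transfer of the allyl group from boron to the imine carbon within the adduct of an allylborane with an imine, over a ring of six, giving an aminoborane.

The single change between the two structures is the group on N7. In the (methoxycarbonyl)methyl member, N7 carries a methylene carbon joined to a methyl ester; in the dimethoxymethyl member, it carries a carbon with one hydrogen and two methoxy groups. Everything else is drawn alike. Each reactant has a boron, B4, holding two fluorines and an allyl chain, and B4 is bonded to N7. The chain runs from C2 on boron through C8 to the end carbon C1, with a double bond between C8 and C1. N7 is also double-bonded to the methylene carbon C3. The drawing puts a plus charge on N7 and a minus charge on B4. In both members, C1-C3 forms and C2-B4 breaks. Along the chain, C8-C2 rises to a double bond and C1-C8 drops to a single bond. N7-C3 drops to a single bond as well. The varied group stands on N7, an atom next to both C3 and B4 that makes and breaks neither of the two drawn bonds. Each product is a neutral aminoborane: N7 holds the varied group, B4 with its two fluorines, and a four-carbon chain, C3, C1, C8, C2, ending in a double bond.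

No structure is optimised anew for either level: the geometries are those of B3LYP-D3(BJ)/def2-SVP; the barriers are given in electronic energy, in the gas phase; a gap is called only where it is larger than 1.0 kcal/mol; either member's barrier starts from the reactant at its lowest located minimum. Each member's transition state is a boat; the chair paths are not compared here. The barriers at B3LYP/def2-SVP are 12.9 kcal/mol for the (methoxycarbonyl)methyl member and 11.4 kcal/mol for the dimethoxymethyl member; the gap is 1.5 kcal/mol, and the lower barrier is the dimethoxymethyl member's. The (methoxycarbonyl)methyl member comes to a barrier of 10.6 kcal/mol at B3LYP-D3(BJ)/def2-SVP, the dimethoxymethyl member to one of 9.8 kcal/mol; the gap, 0.8 kcal/mol, is too close to call. The (methoxycarbonyl)methyl member's barrier moves by -2.3 kcal/mol from B3LYP/def2-SVP to B3LYP-D3(BJ)/def2-SVP, the dimethoxymethyl member's by -1.6 kcal/mol; taken as the dimethoxymethyl member's barrier less the (methoxycarbonyl)methyl member's, the gap is -1.5 kcal/mol at B3LYP/def2-SVP and -0.8 kcal/mol at B3LYP-D3(BJ)/def2-SVP, a move of 0.7 kcal/mol. Among 182 counted pairs that 134 reactions of the class form, the same change of level moves a barrier by 1.4 kcal/mol in the median and a pair's gap by 0.4 kcal/mol, sizes without sign; eight of ten gaps move by 1.5 kcal/mol or less; 113 of the pairs have a gap that is called at B3LYP/def2-SVP: at B3LYP-D3(BJ)/def2-SVP the order is kept in 99 of these, turned round in none and too close to call in 14; this pair is one of those counted. Turning to a further pair of the class, carry the gap over from B3LYP/def2-SVP to B3LYP-D3(BJ)/def2-SVP unchanged and allow 1.5 kcal/mol, which covers eight cases of ten; against a gap's 0.4 kcal/mol, a barrier's own median move is 1.4 kcal/mol: twice as much or more; these numbers leave aside how near either level comes to the truth. This pair's own move of the gap, 0.7 kcal/mol, lies within the 1.5 kcal/mol that covers eight cases of ten; and the order that is called at B3LYP/def2-SVP cannot be called at B3LYP-D3(BJ)/def2-SVP.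

How often such an estimate holds was counted on some computed cases of the class; for further cases it may hold less often.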